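`CO[C:5]1=[CH:10][C@H:7]2[C:3](=O)[O:6][C@:4]1(C(F)(F)F)[CH:8]=[CH:11]2`

A: My notes quote several numbers for the barrier of one saddle point, so which of them is the barrier?

B: Begin with the bonds. C7-C3 and C4-O6 have to break, and the drawing marks no bond that forms. Here is the step as drawn: `CO[C:5]1=[CH:10][C@H:7]2[C:3](=O)[O:6][C@:4]1(C(F)(F)F)[CH:8]=[CH:11]2>>O=[C:3]=[O:6].CO[c:5]1[c:4](C(F)(F)F)[cH:8][cH:11][cH:7][cH:10]1`. Read the reactant atom by atom. C3 carries a carbonyl oxygen and is joined to O6, and together these two atoms bridge C7 and C4. C4 bears the trifluoromethyl group, and its neighbour C5 bears the methoxy group. Cut the two bonds and the bridge leaves as carbon dioxide. The carbocycle left behind has six ring atoms and is the benzene ring of the product. As drawn, from left to right, this step is a retro-Diels-Alder loss of carbon dioxide from the bicyclic adduct of a 2-pyrone and an alkyne.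

Two questions are open now. How high does the saddle point stand over the reactant? And what becomes of that height as we move from one kind of energy to the next? Keep the two structures fixed in your mind throughout, because only the energy assigned to them changes.

We need a convention before any height: the level is ωB97M-V/def2-TZVP//B3LYP-D3(BJ)/def2-SVP in the gas phase and the energies are given in electronic energy, unless something else is named; a barrier is counted from the reactant at its lowest located minimum. On that convention the step has a 23.0 kcal/mol barrier in electronic energy above the reactant at its lowest located minimum at ωB97M-V/def2-TZVP//B3LYP-D3(BJ)/def2-SVP in the gas phase.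

Zero-point energy is the next term to bring in, and with it the step has a 21.4 kcal/mol barrier in electronic energy with zero-point energy above the reactant at its lowest located minimum at ωB97M-V/def2-TZVP//B3LYP-D3(BJ)/def2-SVP in the gas phase. Enthalpy comes after that, and here the step has a 21.6 kcal/mol barrier in enthalpy above the reactant at its lowest located minimum at ωB97M-V/def2-TZVP//B3LYP-D3(BJ)/def2-SVP in the gas phase. Seen as a shift, going from electronic energy to enthalpy at B3LYP-D3(BJ)/def2-SVP in the gas phase lowers the barrier, counted from the reactant at its lowest located minimum, by 1.4 kcal/mol.

Free energy is the next kind, and the calculation assigns the step a 21.1 kcal/mol barrier in free energy (harmonic, 1 atm) above the reactant at its lowest located minimum at ωB97M-V/def2-TZVP//B3LYP-D3(BJ)/def2-SVP in the gas phase. The treatment of the low modes comes next, and the step then has a 21.2 kcal/mol barrier in free energy (low modes after Grimme, 1 atm) above the reactant at its lowest located minimum at ωB97M-V/def2-TZVP//B3LYP-D3(BJ)/def2-SVP in the gas phase. Seen as a shift, going from electronic energy to free energy (low modes after Grimme, 1 atm) at B3LYP-D3(BJ)/def2-SVP in the gas phase lowers the barrier, counted from the reactant at its lowest located minimum, by 1.8 kcal/mol.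

One choice remains. The standard state of a free energy for dissolved species is the fixed concentration at which each species is taken to be present. Counted for that state, the step has a 21.1 kcal/mol barrier in free energy (harmonic, 1 M) above the reactant at its lowest located minimum at ωB97M-V/def2-TZVP//B3LYP-D3(BJ)/def2-SVP in the gas phase. With the low modes treated as before, it has a 21.2 kcal/mol barrier in free energy (low modes after Grimme, 1 M) above the reactant at its lowest located minimum at ωB97M-V/def2-TZVP//B3LYP-D3(BJ)/def2-SVP in the gas phase.

And where does the step lead? The path has a reaction energy in electronic energy between the minima at the two ends of the path at ωB97M-V/def2-TZVP//B3LYP-D3(BJ)/def2-SVP in the gas phase that comes to -48.1 kcal/mol. It also has a reaction energy in electronic energy between the minima at the two ends of the path at B3LYP-D3(BJ)/def2-SVP in the gas phase that comes to -53.9 kcal/mol.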